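Two paths start from the same pair of molecules, `[CH:3]#[N+:5][CH2-:1]` and `C/[CH:9]=[CH:6]/C1OCCO1`, and they differ in which carbon joins which. The former is a chain of three heavy atoms, C3, N5 and C1, with a formal positive charge on N5 and a formal negative charge on C1. C3 is triply bonded to N5, and C1 is a methylene end singly bonded to N5. The latter carries a double bond between C6 and C9. C9 holds a methyl group, and C6 holds the ring with the two oxygen atoms. The two ends of the chain, C3 and C1, each have to bond to one carbon of that double bond, and two pairings are open. Path 2 is the reaction `[CH:3]#[N+:5][CH2-:1].C/[CH:9]=[CH:6]/C1OCCO1>>C[C@@H:9]1[CH2:1][N:5]=[CH:3][C@H:6]1C1OCCO1`: C3-C6 forms and C1-C9 forms. Path 1 is the reaction `[CH:3]#[N+:5][CH2-:1].C/[CH:9]=[CH:6]/C1OCCO1>>C[C@@H:9]1[CH:3]=[N:5][CH2:1][C@H:6]1C1OCCO1`: C3-C9 forms and C1-C6 forms. On each path two new carbon-carbon bonds appear in the same step, the bond between C3 and N5 drops to a double bond, and the bond between C6 and C9 drops to a single bond. Each product holds a five-membered ring with one nitrogen atom in it. In `C[C@@H]1CN=C[C@H]1C1OCCO1` the ring carbon with the oxygen-bearing ring is bonded to the carbon of the carbon-nitrogen double bond, and the ring carbon with the methyl group is bonded to the methylene carbon next to nitrogen. In `C[C@@H]1C=NC[C@H]1C1OCCO1` those two positions are exchanged: the methyl group stands on the ring carbon next to the carbon-nitrogen double bond.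

Several questions are open. How long are the forming bonds at each transition state, and how far has each one come? What barrier does each path have? What separates the two transition states?

The optimised saddle point of path 2 shows C3-C6 at 2.39 Å and C1-C9 at 2.52 Å at the transition state of path 2. For how far a bond has come, bond orders are Wiberg bond orders in the IAO basis, at B3LYP-D3(BJ)/def2-SVP. C3-C6 has made 23% of its change in bond order at the transition state of path 2, and C1-C9 has made 24% of its change in bond order. Path 1 pairs the atoms the other way round. Its saddle point shows C3-C9 at 2.40 Å and C1-C6 at 2.47 Å at the transition state of path 1. C3-C9 has made 25% of its change in bond order, and C1-C6 has made 23% of its change in bond order.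

With both geometries in hand, the barriers come next. Unless something else is named, an energy here is an electronic energy at ωB97M-V/def2-TZVP on geometries from B3LYP-D3(BJ)/def2-SVP in the gas phase and a barrier is counted from the separated molecules. For the two paths the calculation finds that from path 2 to path 1 the barrier in electronic energy above the separated molecules at ωB97M-V/def2-TZVP//B3LYP-D3(BJ)/def2-SVP in the gas phase goes down by 1.1 kcal/mol, from 7.8 kcal/mol to 6.7 kcal/mol. On these barriers, path 1 is favoured over path 2, of the paths computed.

What separates the two saddle points? Within each one, the two forming bonds can be set side by side by length. C1-C9 at the transition state of path 2, 2.52 Å, is longer than C3-C6, 2.39 Å. C3-C9 at the transition state of path 1, 2.40 Å, is shorter than C1-C6, 2.47 Å. Which forming bond has come further on path 2? C1-C9 and C3-C6 are about equally far along at the transition state of path 2. And on path 1? C3-C9 and C1-C6 are about equally far along at the transition state of path 1. Where do the saddle points stand between the separated molecules and the products? The transition state is early in both paths. Now the two products, with their exchanged positions. The reaction energy in electronic energy between the separate, relaxed molecules of the two sides at ωB97M-V/def2-TZVP//B3LYP-D3(BJ)/def2-SVP in the gas phase on path 2, -77.1 kcal/mol, and that on path 1, -78.0 kcal/mol, are about the same. The level used for the geometries has barriers of its own: the barrier in electronic energy above the separated molecules at B3LYP-D3(BJ)/def2-SVP in the gas phase on path 1, 4.1 kcal/mol, is lower than that on path 2, 5.4 kcal/mol.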